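`CC[C@H]1OC2(CCN(C)CC2)C[C:1]1=[O:4].[FeH2:8]<-1<-2(<-[NH:6](CC[P:9]1(C(C)C)C(C)C)CC[P:3]2(C(C)C)C(C)C)<-[C-]#[O+]`

Begin with the groups next to the metal, and keep your eye on the iron Fe8 in this step: `CC[C@H]1OC2(CCN(C)CC2)C[C:1]1=[O:4].[FeH2:8]<-1<-2(<-[NH:6](CC[P:9]1(C(C)C)C(C)C)CC[P:3]2(C(C)C)C(C)C)<-[C-]#[O+]>>CC[C@H]1OC2(CCN(C)CC2)C[C@H:1]1[O-:4].[FeH+:8]<-1<-2(<-[C-]#[O+])<-[NH:6](CC[P:3]2(C(C)C)C(C)C)CC[P:9]1(C(C)C)C(C)C`. What does Fe8 hold? The ligands on Fe8 at the start include carbon monoxide and an amine pincer with two diisopropylphosphino arms. Fe8 also carries the hydrides H8a and H8b, and the amine nitrogen N6 carries H6. An arrow in the drawing is a bond whose two electrons come from the ligand. The other partner is a ring ketone in which C1 is bonded to O4. At the start the two drawn molecules lie together as a single complex. What happens to them? The step is the shift of a hydride from a pincer complex of iron to a carbonyl group, as far as the ion pair. As drawn, C1-H8b forms while Fe8-H8b breaks. Behind both energies and geometries stands a neural network potential named OrbMol v2. The complex was taken as a singlet throughout.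

The forecaster had the drawing, the kind of step, the method and a note on the starting form, but no number. The forecaster looked first at H8b, which sat across the metal from the other hydride H8a, and judged the Fe8-H8b bond weak and hydridic. It reasoned that carbon monoxide withdrew some density, yet the phosphine arms and the amine kept the metal rich in electrons. It judged the ring ketone strained, with an electron-withdrawing ring oxygen nearby, which made C1 fairly electrophilic, and it expected the ethyl group to add only mild hindrance. H6 on N6 was expected to hydrogen-bond to O4 as the hydride moved, and the forecaster saw this contact as the main support for the developing alkoxide in the gas phase, where separating charge is costly. The proton was taken to stay on nitrogen, leaving a tight ion pair of a cationic iron hydride with a vacant site and the alkoxide. With the charges in contact, the forecaster judged the step only mildly uphill, and a hydrogen-bonded start seemed to add a little to the barrier. It reasoned that a barrier only modestly above the end pointed to a saddle point somewhat late yet fairly central, with the carbon-hydrogen bond closing late.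

Now turn to the calculation. OrbMol v2 imitates ωB97M-V/def2-TZVPD, and a small network taught at that level on similar steps corrected the electronic energies. The electronic energies hold no zero-point energy, while a hydrogen moves in this step. Numbers mean gas-phase electronic energy, counted from the starting form. The step passes through a saddle point 10.0 kcal/mol above the start. A single arrangement and conformer of the partners was followed, and a lower one is not ruled out. How did the forecast fare? The forecast of 9.0 kcal/mol for the barrier turned out 1.0 kcal/mol too low. The end lies 5.9 kcal/mol above the start, and the forecast of 4.0 kcal/mol for end minus start lay 1.9 kcal/mol too low. The end faces a return barrier of 4.1 kcal/mol.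

What does the saddle point look like? C1-H8b is 1.63 Å at the saddle, and the guess for C1-H8b in the transition state, 1.62 Å, ended up 0.01 Å too short. Fe8-H8b stands at 1.67 Å in the transition state, and on Fe8-H8b in the transition state the forecaster named 1.68 Å, which is 0.01 Å too long. O4···H6 is 1.90 Å at the transition state, and N6-H6 is 1.03 Å at the saddle point. O4-C1 measures 1.25 Å at the saddle point, and Fe8-H8a is 1.54 Å at the saddle point. Fe8-P3 measures 2.23 Å in the transition structure, and Fe8-P9 reads 2.21 Å at the saddle.

And what remains after the step? At the end H6 is still on N6 and holds O4, and the two ions lie together as a pair. At the end H8b still bridges to Fe8, although the drawing gives no bond. Bond lengths at the start and the end are left out, as too few were checked.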